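The drawn reaction `C[C@@:8](c1ccc(F)cc1)([CH3:6])[O:7][CH:9]=[O:4]>>C[C:8](c1ccc(F)cc1)=[CH2:6].[O:7]=[CH:9][OH:4]` starts from a tertiary carbon, C8, that carries an unlabelled methyl group, a second methyl group with C6 as its carbon, a para-fluorophenyl group and the ester oxygen O7. As drawn, from left to right, this step is an ester pyrolysis (syn elimination of an acid from a carboxylic or carbonic ester).

The reactant `C[C:8]([CH3:6])([O:7][CH:9]=[O:4])c1ccc(F)cc1` is a formate ester: O7 links C8 to the formyl carbon C9, which bears one hydrogen and the carbonyl oxygen O4. C8 has no hydrogen of its own. The hydrogen that moves, H6, is one of the three on C6, the carbon next to C8. The aromatic ring is joined directly to C8, and its fluorine stands para to that point of attachment, bonded to none of the reacting atoms. The unlabelled methyl group is likewise joined directly to C8, and neither of these two groups has a bond on the list of changes.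

Between the two sides of the reaction, H6 passes from carbon to oxygen: the H6-C6 bond breaks and the H6-O4 bond forms. The C8-O7 bond breaks as well, and the molecule parts into two fragments. The C6-C8 bond rises to a double bond, the O7-C9 bond rises to a double bond, and the C9-O4 bond drops to a single bond. At the saddle point the reacting atoms form a ring of six atoms: H6, O4, C9, O7, C8 and C6. The products are the alkene `[CH2:6]=[C:8](C)c1ccc(F)cc1`, with C6 as its methylene end, and formic acid `[O:7]=[CH:9][OH:4]`, in which O7 is now the carbonyl oxygen and O4 bears the former H6.

Counted from the reactant at its lowest located minimum: electronic energies, gas phase, geometries from B3LYP-D3(BJ)/def2-SVP throughout. +6.4 kcal/mol: by so much this step's barrier moves from B3LYP-D3(BJ)/def2-SVP, 37.4 kcal/mol, to ωB97M-V/def2-TZVP, 43.8 kcal/mol. In its class, 95 steps computed alike, the same change comes to +4.6 kcal/mol in the median and to between +3.4 kcal/mol and +6.2 kcal/mol in eight of ten: this step lies over the upper end of that span. The barrier at B3LYP-D3(BJ)/def2-SVP with the class's median added came within 1.6 kcal/mol of the barrier at ωB97M-V/def2-TZVP in eight of ten or more of these steps: allow for as much on a next step of the class. This step's own sum, 42.0 kcal/mol, misses its barrier at ωB97M-V/def2-TZVP by 1.8 kcal/mol: more than the allowance; taken as it is, the barrier at B3LYP-D3(BJ)/def2-SVP misses that at ωB97M-V/def2-TZVP by 6.4 kcal/mol; this step is one of the 95 steps counted.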